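Start with what hangs on the reacting atoms in `CC[N+:8](=[CH2:9])[O-:3].C1COC([C:7]#[CH:6])O1>>CC[N:8]1[CH2:9][CH:6]=[C:7](C2OCCO2)[O:3]1`. N8 carries an ethyl group and O3, and C9 at the other end of the nitrone is a bare methylene end with two hydrogens. On the alkyne, C6 is the terminal carbon with its one hydrogen, while C7 bears a cyclic acetal, a five-membered ring holding two oxygens.

The step drawn here, read from left to right, is a 1,3-dipolar cycloaddition of a nitrone to an alkyne.

Two new bonds form, C9-C6 and O3-C7. C9-N8 drops to a single bond, and the triple bond C6-C7 ends as a double bond in the product. The new ring of `CC[N:8]1[CH2:9][CH:6]=[C:7](C2OCCO2)[O:3]1` holds five atoms: O3, N8, C9, C6 and C7.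

From these structures the forecaster judged the alkyne to be only mildly activated because the acetal on C7 was a weak inductive acceptor. It expected a barrier above that of a strongly activated partner but below that of a purely alkyl alkyne. The forecaster reasoned that two pi bonds would be traded for two new single bonds, and that one of them would be the weak second pi bond of the alkyne. It expected a strongly negative reaction energy.

For the energies, what follows is electronic energy at ωB97M-V/def2-TZVP on geometries from B3LYP-D3(BJ)/def2-SVP in the gas phase, with each barrier counted from the complex of the two partners, wherever nothing else is named. How high is the climb? The calculation finds a barrier that comes to 15.9 kcal/mol above the complex of the two partners, in electronic energy at ωB97M-V/def2-TZVP//B3LYP-D3(BJ)/def2-SVP in the gas phase. On the height of that climb, the blind forecast of 17.0 kcal/mol for the barrier in electronic energy above the complex of the two partners at ωB97M-V/def2-TZVP//B3LYP-D3(BJ)/def2-SVP in the gas phase turned out 1.1 kcal/mol too high, which counts as a hit.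

A synthetic chemist wants to see what each correction does to that figure, so take the kinds of energy one at a time. Zero-point energy is first in line, with a barrier that comes to 16.4 kcal/mol above the complex of the two partners, in electronic energy with zero-point energy at ωB97M-V/def2-TZVP//B3LYP-D3(BJ)/def2-SVP in the gas phase. The enthalpy of activation is the heat content of the saddle point minus that of the starting complex, with the zero-point and thermal motion of the atoms counted in. Enthalpy then gives a barrier that comes to 15.2 kcal/mol above the complex of the two partners, in enthalpy at ωB97M-V/def2-TZVP//B3LYP-D3(BJ)/def2-SVP in the gas phase. Free energy comes next, with a barrier that comes to 19.1 kcal/mol above the complex of the two partners, in free energy (harmonic, 1 atm) at ωB97M-V/def2-TZVP//B3LYP-D3(BJ)/def2-SVP in the gas phase. Handling the low modes differently gives a barrier that comes to 18.0 kcal/mol above the complex of the two partners, in free energy (low modes after Grimme, 1 atm) at ωB97M-V/def2-TZVP//B3LYP-D3(BJ)/def2-SVP in the gas phase. The standard state comes last: the harmonic treatment carries a barrier that comes to 19.1 kcal/mol above the complex of the two partners, in free energy (harmonic, 1 M) at ωB97M-V/def2-TZVP//B3LYP-D3(BJ)/def2-SVP in the gas phase, and the low-mode treatment carries a barrier that comes to 18.0 kcal/mol above the complex of the two partners, in free energy (low modes after Grimme, 1 M) at ωB97M-V/def2-TZVP//B3LYP-D3(BJ)/def2-SVP in the gas phase.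

Now hold the geometries fixed and change only the level. The barrier in electronic energy above the complex of the two partners in the gas phase, always with the saddle point and the minima on both sides as optimised at B3LYP-D3(BJ)/def2-SVP, comes to 12.4 kcal/mol at B3LYP-D3(BJ)/def2-SVP, 14.0 kcal/mol at B3LYP/6-31G(d), 12.7 kcal/mol at PBE0-D3(BJ)/def2-TZVP, 14.3 kcal/mol at ωB97X-D/def2-SVP and 15.9 kcal/mol at ωB97M-V/def2-TZVP. Taken one by one, from B3LYP-D3(BJ)/def2-SVP to B3LYP/6-31G(d)//B3LYP-D3(BJ)/def2-SVP the barrier, counted from the complex of the two partners, rises by 1.6 kcal/mol; both barriers are in electronic energy in the gas phase. Next, from B3LYP-D3(BJ)/def2-SVP to PBE0-D3(BJ)/def2-TZVP//B3LYP-D3(BJ)/def2-SVP the barrier, counted from the complex of the two partners, moves by 0.3 kcal/mol: the two values count as about the same; both barriers are in electronic energy in the gas phase. Then, from B3LYP-D3(BJ)/def2-SVP to ωB97X-D/def2-SVP//B3LYP-D3(BJ)/def2-SVP the barrier, counted from the complex of the two partners, rises by 1.9 kcal/mol; both barriers are in electronic energy in the gas phase.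

That leaves where the step leads. The path ends with a -47.7 kcal/mol reaction energy between the minima at the two ends of the path, in electronic energy at ωB97M-V/def2-TZVP//B3LYP-D3(BJ)/def2-SVP in the gas phase. The same step also carries a -45.9 kcal/mol reaction energy between the minima at the two ends of the path, in electronic energy at B3LYP-D3(BJ)/def2-SVP in the gas phase. Turning to the product end of the path, the blind forecast of -45.0 kcal/mol for the reaction energy in electronic energy between the minima at the two ends of the path at ωB97M-V/def2-TZVP//B3LYP-D3(BJ)/def2-SVP in the gas phase turned out 2.7 kcal/mol too high.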